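Which bonds change in the step `CO[C@H]1C=C(S(=O)(=O)[CH:7]=[CH2:8])[C@@H](COCc2ccccc2)O1.F[C:5](F)F>>CO[C@H]1C=C(S(=O)(=O)[CH:7][CH2:8][C:5](F)(F)F)[C@@H](COCc2ccccc2)O1`, what does its transition state look like, and how high is its barrier?

C8 is the methylene carbon of the alkene and carries two hydrogens; its neighbour C7 carries one hydrogen and the sulfonyl group. The sulfur of that group is also bonded to a carbon of a five-membered ring that holds one oxygen atom and one carbon-carbon double bond. C5, the radical carbon, bears three fluorine atoms. C8-C5 forms in this step, and C8-C7 turns into a single bond. The new bond places the trifluoromethyl group on C8, one carbon away from the sulfonyl group. In the product the unpaired electron sits on C7, next to the sulfonyl group. The drawing shows an addition of a carbon radical to the unsubstituted end of an alkene that bears a sulfonyl group.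

How long is the forming bond at the saddle point, and how much has C8-C7 stretched there? The computation yields C8-C5 of length 2.35 Å at the saddle point, beside C8-C7 measuring 1.34 Å at the transition state. The drawn double bond has C8-C7 measuring 1.32 Å at the start of the path. As single bonds, the two show a C8-C5 length of 1.52 Å at the product end and a C8-C7 distance of 1.48 Å at the product end.

What does this transition state cost, and where does the step finish in energy? For the energies, the zero is the complex of the two partners, in gas-phase electronic energy. The energies and structures come from a neural network potential, OrbMol v2. The climb comes out as a 3.5 kcal/mol barrier. The step closes with a -36.1 kcal/mol reaction energy between the path's two minima. Just one starting arrangement and conformer of the partners was followed. The potential stands in for ωB97M-V in def2-TZVPD.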